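Notes to self on one rearrangement, written down from the structures forward. The reactant is `[H]/N=C/[C:2](O[NH:8][CH3:1])=[CH2:9]`. C2 is a vinylic carbon with three neighbours: the terminal methylene C9, joined to it by a double bond, an imine carbon that carries the N-H imine group, and an oxygen. That oxygen is bonded on to N8, and N8 holds one hydrogen and the methyl group C1. The chain from C1 runs through N8, the oxygen and C2 to C9.

The product is `[H]/N=C/[C:2](=[O+]/[NH-:8])[CH2:9][CH3:1]`. Comparing the two drawings: the methyl carbon has left nitrogen and now sits on the former methylene carbon. C1-N8 breaks. C1-C9 forms, which turns the methylene end into an ethyl group on C2. C2-C9 drops to a single bond. In the product drawing the oxygen is doubly bonded to C2 and carries a formal positive charge, while N8 keeps one hydrogen and carries a formal negative charge. The imine arm on C2 is drawn the same on both sides.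

The whole thing is a single step, a methyl shift from N8 to C9. The saddle point and the minima on both sides of it were optimised at B3LYP-D3(BJ)/def2-SVP; every other level here is a single point on those structures. The convention, before any energy appears: unless something else is named, an energy here is an electronic energy at B3LYP-D3(BJ)/def2-SVP in the gas phase, and a barrier is counted from the minimum at the reactant end of the path.

Questions for these notes. How high is the barrier for moving a methyl group this way? What does the dispersion term do to it? And by how much does the number differ when the other levels are applied to the same set of structures?

Shifts before absolute values. On the dispersion term: at B3LYP-D3(BJ)/def2-SVP, in electronic energy, the D3(BJ) dispersion term lowers the barrier, counted from the minimum at the reactant end of the path, by 1.3 kcal/mol. Next level by name: set against B3LYP-D3(BJ)/def2-SVP, M06-2X/def2-TZVP//B3LYP-D3(BJ)/def2-SVP raises the barrier, counted from the minimum at the reactant end of the path, by 6.7 kcal/mol, both in electronic energy in the gas phase. Then the remaining one: set against B3LYP-D3(BJ)/def2-SVP, ωB97M-V/def2-TZVP//B3LYP-D3(BJ)/def2-SVP raises the barrier, counted from the minimum at the reactant end of the path, by 5.4 kcal/mol, both in electronic energy in the gas phase.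

Now the barriers themselves for this methyl shift: the barrier in electronic energy above the minimum at the reactant end of the path in the gas phase, always with the saddle point and the minima on both sides as optimised at B3LYP-D3(BJ)/def2-SVP, comes to 71.6 kcal/mol at B3LYP-D3(BJ)/def2-SVP, 72.9 kcal/mol at B3LYP/def2-SVP, 78.3 kcal/mol at M06-2X/def2-TZVP and 77.0 kcal/mol at ωB97M-V/def2-TZVP.

Reaction energies get their own paragraph, same order of levels. What separates the charge-separated product from the reactant? At the geometry's own level the calculation finds a reaction energy of 20.8 kcal/mol in electronic energy between the minima at the two ends of the path at B3LYP-D3(BJ)/def2-SVP in the gas phase. Leaving out the dispersion term gives a reaction energy of 21.3 kcal/mol in electronic energy between the minima at the two ends of the path at B3LYP/def2-SVP//B3LYP-D3(BJ)/def2-SVP in the gas phase. The third level in the series yields a reaction energy of 28.1 kcal/mol in electronic energy between the minima at the two ends of the path at M06-2X/def2-TZVP//B3LYP-D3(BJ)/def2-SVP in the gas phase. The fourth entry for this step is a reaction energy of 28.1 kcal/mol in electronic energy between the minima at the two ends of the path at ωB97M-V/def2-TZVP//B3LYP-D3(BJ)/def2-SVP in the gas phase.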